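`C=[C:4]([O:2]C)[NH:5][CH3:8]>>C[OH:2].C=[C-:4][NH+:5]=[CH2:8]` is our first reaction, on the left of the board, and `N[C:12]1=[C:14](N)[CH2:7][NH:13][NH:9]1>>[H]/[N:9]=[NH+:13]/[CH2-:7].N[C-:14]=[C:12]=[NH2+]` is our second reaction, on the right. Which of the two has the higher barrier, the expulsion of methanol from an open-chain alkene or the cleavage of a five-membered ring into two fragments, and how far apart do the two lie in electronic energy and in free energy?

We begin with the first reaction and its starting molecule, `C=[C:4]([O:2]C)[NH:5][CH3:8]`. It is an open chain. A terminal methylene is double-bonded to C4, and C4 carries two groups bound through heteroatoms. One is a methoxy group, attached through O2. The other is a methylamino group, attached through N5, and N5 holds one hydrogen and the methyl carbon C8. H8 is one of the three hydrogens on C8. Now we trace what changes. C8-H8 breaks and O2-H8 forms. The hydrogen goes from the methyl carbon to the methoxy oxygen. C4-O2 breaks, and the methoxy group departs with the hydrogen it has picked up, giving methanol, `C[OH:2]`. C8-N5 rises to a double bond. We count two bonds that break and one that forms. What stays on the board beside the methanol is `C=[C-:4][NH+:5]=[CH2:8]`, a chain of four heavy atoms: the untouched terminal methylene, C4, N5 and C8. C4 now has two neighbours and is drawn with a formal negative charge. N5 keeps its hydrogen and is drawn with a formal positive charge. C8 was a methyl carbon at the start and is a methylene at the end.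

The second reaction starts from `N[C:12]1=[C:14](N)[CH2:7][NH:13][NH:9]1`, a ring of five atoms as drawn. Going round it we meet C12, C14, C7, N13 and N9, and N9 is bonded back to C12. C12 and C14 share the double bond of the ring, and each carries an amino group outside the ring. C7 is a methylene. N13 and N9 are neighbours, each with one hydrogen. C7-C14 breaks and N9-C12 breaks. No new bond appears in return. With two of its bonds gone the ring comes apart into two fragments. The three-atom fragment is `[H]/[N:9]=[NH+:13]/[CH2-:7]`. N9-N13 rises to a double bond, N13 is drawn with a formal positive charge and the methylene C7 with a formal negative one. The other fragment, `N[C-:14]=[C:12]=[NH2+]`, holds C12, C14 and both amino nitrogens. C14 is drawn with a formal negative charge and still bears its amino group. The nitrogen on C12 is now drawn double-bonded to it with a formal positive charge, and C12 stands between two double bonds.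

Read off the board, the two share several things. Each starts from a single neutral molecule with an alkene carbon bound to nitrogen. Each breaks two bonds. Each leaves a fragment drawn with a negative carbon and a positive nitrogen. They also part in many ways. The left-hand molecule is a chain with an oxygen in it, the right-hand one a ring whose heteroatoms are all nitrogen. On the left one bond forms; on the right none does. On the left a hydrogen changes its partner; on the right every hydrogen stays on the atom that held it at the start. Sorting the pair by the atoms that take part, in the first reaction a hydrogen is among the atoms whose bonds form or break, in the second reaction none is; both start from one molecule and end as more than one.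

The level is ωB97M-V/def2-TZVP on geometries from B3LYP-D3(BJ)/def2-SVP in the gas phase throughout; each barrier is counted from the minimum at the reactant end of the path. Temperature 298.15 K; zero-point and thermal terms from a frequency calculation at B3LYP-D3(BJ)/def2-SVP. The barrier of the first reaction, kind by kind, in kcal/mol: 85.4 (electronic energy), 79.3 (with zero-point energy), 79.6 (enthalpy), 79.1 (free energy, harmonic, 1 atm), 79.0 (free energy, low modes after Grimme, 1 M). From electronic energy to free energy, the second reaction's barrier in kcal/mol reads 83.5 (electronic energy), 79.5 (zero-point energy added), 80.6 (enthalpy), 77.7 (free energy, harmonic, 1 atm), 78.2 (free energy, low modes after Grimme, 1 M). Moving the standard state from 1 atm to 1 M leaves both free-energy barriers as they are: in each reaction one species goes in and one saddle point comes out. Apart from the standard state, the last step moves the first reaction's barrier by -0.1 and the second's by +0.5 kcal/mol: the low modes' treatment after Grimme.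

Setting the methanol expulsion beside the ring cleavage, the first reaction's barrier is the higher by 1.9 kcal/mol in electronic energy; in free energy (low modes after Grimme, 1 M) no more than 1.0 kcal/mol lies between the two. For the methanol expulsion we have a family of relatives to set it beside: -6.1 kcal/mol is the first reaction's zero-point step; the 345 reactions from one molecule, where a hydrogen goes from carbon to oxygen, have a median of -4.1, with the first tenth at -5.2 and the last at -2.9 kcal/mol: it lies below the first. The ring cleavage has relatives of its own: among the 206 reactions from one molecule with no hydrogen among the atoms whose bonds form or break, whose changing bonds close a ring of five, the zero-point step has a median of -2.5 and its first and last tenth at -4.4 and -0.4 kcal/mol: the second reaction's, -4.0 kcal/mol, lies between these two tenths. Back at the two drawings side by side, adding zero-point energy moves the first reaction's barrier by -6.1 and the second reaction's by -4.0 kcal/mol: the first reaction's step is the lower by 2.1 kcal/mol. Now we count the bonds to hydrogen off each starting molecule, methyls, methylenes and nitrogen-bound hydrogens alike: the first reaction has nine modes above 2,500 cm-1 in the reactant and eight at the saddle point; the second has eight and eight; in both the first count equals the number of bonds to hydrogen atoms. With C8-H8 the bond to hydrogen that breaks on the way to methanol, of the two zero-point steps the modes above 2,500 cm-1 give -5.1 in the first reaction and +0.8 kcal/mol in the second, 5.9 kcal/mol apart, the lower in the first reaction; all other modes together give -1.0 in the first and -4.8 kcal/mol in the second. As in 78 of 100 pairs of this kind, the reaction with a hydrogen among the atoms whose bonds form or break has the lower zero-point step. The modes above 2,500 cm-1 are the stretches of the bonds to hydrogen; in the first reaction the hydrogen whose bond breaks has no such stretch at the saddle point, and that stretch's zero-point energy comes off the barrier.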